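`C[C:6](C)=[N+:5]=[N-:7].CCC/[CH:3]=[CH:1]/C`

Look with me at the ring of five atoms in which the bonds change: C6, N5, N7, C1 and C3. Here is the reaction as drawn, and I want you to read it from left to right: `C[C:6](C)=[N+:5]=[N-:7].CCC/[CH:3]=[CH:1]/C>>CCC[C@@H:3]1[C:6](C)(C)[N:5]=[N:7][C@H:1]1C`. As drawn, from left to right, this step is a 1,3-dipolar cycloaddition of a diazo compound to an alkene.

Take the left partner. C6 carries two methyl groups and is double-bonded to N5. N5 bears a formal plus charge, and N7, at the outer end of the chain, bears a formal minus charge. Now the right partner. C3 and C1 share a double bond, drawn trans, with a propyl chain on C3 and a methyl group on C1.

Next, look across the arrow. In the product, C6 is bonded to C3 and N7 is bonded to C1, so a ring of five atoms closes. Two bonds form: C6-C3 and N7-C1. C6-N5 drops to a single bond, and so does C3-C1. N5 and N7 are drawn double-bonded on both sides of the arrow, and both formal charges are gone. C6 keeps its two methyl groups, and C1 and C3 are stereocentres in the product.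

The structures leave two things open: where on the path the transition state lies, and how the changes in the two new bonds are timed. Let us walk the path from the reactant end and take them one at a time.

You need two conventions for what comes next. Unless the sentence names something else, read every energy as electronic energy at B3LYP-D3(BJ)/def2-SVP in the gas phase and every barrier as measured from the complex of the two partners. Also, bond orders are Wiberg bond orders in the IAO basis and charges are IAO charges.

Now put your finger on C6-C3 and N7-C1. At 25% of the stretch of the path in which the bonds change, the electronic energy at B3LYP-D3(BJ)/def2-SVP in the gas phase is 14.8 kcal/mol above the complex of the two partners, with C6-C3 at 2.46 Å (bond order 0.17), N7-C1 at 2.39 Å (0.16).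

Where does the transition state lie? The transition state comes at 40% of the stretch of the path in which the bonds change. How high is it? You get a barrier of 16.9 kcal/mol at B3LYP-D3(BJ)/def2-SVP in the gas phase, in electronic energy, above the complex of the two partners. Beside it stands a barrier of 18.8 kcal/mol at ωB97M-V/def2-TZVP//B3LYP-D3(BJ)/def2-SVP in the gas phase, in electronic energy, above the complex of the two partners.

How far have the two forming bonds come at that saddle point? The two forming bonds have made 33% of their change in bond order at the transition state, on average: by that measure (under 40% early, over 60% late) it is early; where it lies on the way, in per cent of the stretch, is another measure. And which of the two, C6-C3 or N7-C1, has come further there? C6-C3 and N7-C1 are about equally far along at the transition state. Over the whole path, do they change one after the other? Along the path C6-C3 and N7-C1 change together.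

Read C6-C3 and N7-C1 once more. At 97% of the stretch of the path in which the bonds change, the electronic energy at B3LYP-D3(BJ)/def2-SVP in the gas phase is 18.7 kcal/mol below the complex of the two partners, with C6-C3 at 1.69 Å (bond order 0.91), N7-C1 at 1.63 Å (0.89). At 97% of that stretch the path is not yet at its end: the energy there lies 11.0 kcal/mol above the minimum at the product end of the path. The calculation gives a reaction energy of -29.7 kcal/mol at B3LYP-D3(BJ)/def2-SVP in the gas phase, in electronic energy, between the minima at the two ends of the path. B3LYP-D3(BJ)/def2-SVP puts this step's reaction energy too high: on the same geometries ωB97M-V/def2-TZVP gives -38.6 kcal/mol.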